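Start at the reactant end of the path, where no bond has started to change yet, and write the whole step down: `COC(=O)[C:9]1([C:6](=O)[N:5]=[N+:2]=[N-:3])CC1>>COC(=O)[C:9]1([N:5]=[C:6]=O)CC1.[N:2]#[N:3]`. The step drawn here, read from left to right, is a Curtius rearrangement.

Read the labels slowly, note to self. The one reactant is an acyl azide with a methyl ester group beside it, both built on a cyclopropane. That ring has three carbons, two of them methylene groups. C9 is the third ring carbon and carries no hydrogen: its four neighbours are the two ring methylene carbons, the carbonyl carbon of the methyl ester group, and C6. C6 is the carbonyl carbon of the acyl azide, with its oxygen doubly bonded, C9 on one side and N5 on the other. N5 opens the azide chain, which runs N5, N2, N3. That chain is drawn with double bonds N5-N2 and N2-N3, a formal positive charge on N2 and a formal negative charge on N3.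

Two neutral molecules stand on the right. One is an isocyanate: the same ring and the same methyl ester group on C9, but C9 is now bonded to N5, N5 is doubly bonded to C6, and C6 is doubly bonded to its oxygen. The other is dinitrogen, made of N2 and N3 alone.

Now the bookkeeping. C9-N5 forms. C9-C6 breaks. N5-N2 breaks. C6-N5 rises to a double bond. N2-N3 rises to a triple bond. So C9 changes partners: it gives up C6 and takes on N5, and it carries the ring and the ester group along. N5 gives up N2, takes on C9 and stays bonded to C6. C6 keeps its oxygen and N5. The ester group and the ring methylene carbons keep the same bonds on both sides of the arrow, and no hydrogen sits on C9, C6 or N5. The three bonds to watch along the path are C9-N5, C9-C6 and N5-N2.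

Counted from the minimum at the reactant end of the path, the energies are electronic, at B3LYP-D3(BJ)/def2-SVP in the gas phase; how far a bond has come is measured by the share made of its change in Wiberg bond order from end to end of the path. 37.6 kcal/mol up to the saddle point, -48.1 kcal/mol from end to end of the path. The saddle point in numbers: C9-N5 2.13 Å (bond order 0.18), C9-C6 1.58 Å (bond order 0.77) and N5-N2 1.80 Å (bond order 0.48). 35%: so far, on the mean, the three forming and breaking bonds have come at the saddle point; over 165 steps of the class, computed alike, the median is 35%, and the middle eight tenths run from 33% to 36%: this step lies at that median. Halved at the median of their reaction energies, -47.7 kcal/mol, these steps show a median of 35% at the saddle points of the more downhill half and of 35% in the other half: within a point of each other: in this class the two halves do not part; this step is of the more downhill half. The 87 classes computed alike, cut in three by their median reaction energies: in the most downhill third (-107.9 kcal/mol to -31.5 kcal/mol) the classes' saddle points lie at a median of 27%, in the middle third at 39%, in the third at the uphill end (-9.5 kcal/mol to +39.7 kcal/mol) at 51%; this step's class, at -47.7 kcal/mol, is of the first third; for related steps textbooks know this direction, the more downhill the earlier the saddle point, as the Hammond postulate. On a next step of this step's class allow for 2 points to either side of the class's median: eight of ten or more of its steps lie within that. On the same geometries the more reliable ωB97M-V/def2-TZVP gives this step a barrier of 29.0 kcal/mol and a reaction energy of -55.7 kcal/mol. At ωB97M-V/def2-TZVP the median reaction energy for this step's class would be about -56 kcal/mol in place of -47.7 kcal/mol.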